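The bonds to be made in `[CH:6]#[N+:7][S-:1].CC(C)C(=O)[CH:9]=[CH2:3]>>CC(C)C(=O)[C@@H:9]1[S:1][N:7]=[CH:6][CH2:3]1` are C6-C3 and S1-C9, and the bonds to be reduced in order are C6-N7 and C3-C9.

As drawn, from left to right, this step is a 1,3-dipolar cycloaddition of a nitrile sulfide to an alkene.

What is the first partner? `[CH:6]#[N+:7][S-:1]` is the parent nitrile sulfide, a chain of three heavy atoms. C6 carries one hydrogen and a triple bond to N7. N7 carries the formal positive charge, and S1, at the far end of the chain, carries the formal negative charge.

What is the second partner? `CC(C)C(=O)[CH:9]=[CH2:3]` is a vinyl ketone. Its double bond runs between C3, a methylene end with two hydrogens, and C9, which carries one hydrogen and the carbonyl carbon. That carbonyl carbon also bears an isopropyl group, and neither it nor the isopropyl group takes part in the bond changes.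

Which end of the chain meets which end of the alkene? C6, the carbon end of the chain, bonds to the methylene end C3. S1, the sulfur end, bonds to C9, the alkene carbon with the acyl group.

What becomes of the bonds already present? C3-C9 drops to a single bond. C6-N7, a triple bond as drawn in the first partner, stands as a double bond in the product.

What is new in the product? `CC(C)C(=O)[C@@H:9]1[S:1][N:7]=[CH:6][CH2:3]1` holds a five-membered ring of S1, N7, C6, C3 and C9, and it carries no formal charges. C9 now bears sulfur, the acyl group and one hydrogen, and it is a stereocentre as drawn.

Both barriers are electronic energies in the gas phase, counted from the complex of the two partners, on geometries from B3LYP-D3(BJ)/def2-SVP. The two molecules first bind to a complex that lies 2.6 kcal/mol below them at B3LYP/def2-SVP; from the separated molecules the saddle point stands at 5.7 kcal/mol: the barriers here count from the complex, where the climb starts. The depth of the complex is no sharp number here: in a double-zeta basis close partners borrow each other's basis functions, and that lowers both the complex and the transition state by a few kcal/mol against the separated molecules.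

Between B3LYP/def2-SVP and B3LYP-D3(BJ)/def2-SVP this step's barrier moves by -1.6 kcal/mol: from 8.3 kcal/mol to 6.7 kcal/mol. That move has a median of -2.7 kcal/mol in its class (667 steps computed alike) and runs from -3.8 kcal/mol to -1.2 kcal/mol in eight of ten: this step lies inside that span. In eight of ten or more of these steps the class's median, added to the barrier at B3LYP/def2-SVP, gave the barrier at B3LYP-D3(BJ)/def2-SVP to within 1.5 kcal/mol: on a next step of the class computed alike allow for that much. On this step itself 8.3 kcal/mol with the median added gives 5.6 kcal/mol, 1.1 kcal/mol from the 6.7 kcal/mol at B3LYP-D3(BJ)/def2-SVP: within that allowance; without the median added the miss is 1.6 kcal/mol; this step is itself among the 667 steps counted.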